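The question is how high the barrier of `C/[CH:2]=[CH:8]/[CH:3]=[CH2:6].N#Cc1cccc([CH:1]=[O:9])c1>>C[C@@H:2]1[CH:8]=[CH:3][CH2:6][C@H:1](c2cccc(C#N)c2)[O:9]1` stands, given that one saddle point can be quoted as several numbers. C2 bears a methyl group, C6 is a methylene end, and C1 is an aldehyde carbon bearing an aryl ring with a cyano group meta to it. The step drawn here, read from left to right, is a hetero-Diels-Alder reaction of a diene with a heterodienophile. C6-C1 forms and C2-O9 forms, closing a six-membered ring. C3-C8 rises to a double bond, while C6-C3, C8-C2 and C1-O9 each drop to a single bond. The transition state is endo.

From the structures the forecaster reasoned that an aldehyde carbonyl was a poor dienophile without a catalyst. It expected the carbon-oxygen bond to form reluctantly. It expected the cyano group to make C1 a somewhat better acceptor. The forecaster reasoned that two pi bonds would be traded for two sigma bonds. It thought the strong carbonyl pi bond and the conjugation of the aryl ring with the carbonyl would be costly losses. It expected the step to run downhill, though less so than an all-carbon analogue.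

To put numbers on this, the level is ωB97M-V/def2-TZVP//B3LYP-D3(BJ)/def2-SVP in the gas phase, the energies are given in electronic energy and a barrier is counted from the separated molecules, unless something else is named. The calculation gives a 20.5 kcal/mol barrier in electronic energy above the separated molecules at ωB97M-V/def2-TZVP//B3LYP-D3(BJ)/def2-SVP in the gas phase. On the height of this climb, the blind forecast of 27.0 kcal/mol for the barrier in electronic energy above the separated molecules at ωB97M-V/def2-TZVP//B3LYP-D3(BJ)/def2-SVP in the gas phase lies 6.5 kcal/mol over the calculated value.

Now the kind of energy. Next on the ladder stands a 22.4 kcal/mol barrier in electronic energy with zero-point energy above the separated molecules at ωB97M-V/def2-TZVP//B3LYP-D3(BJ)/def2-SVP in the gas phase. Then comes a 21.5 kcal/mol barrier in enthalpy above the separated molecules at ωB97M-V/def2-TZVP//B3LYP-D3(BJ)/def2-SVP in the gas phase. The quantity that enters the rate constant in transition-state theory is the difference between the saddle point and the starting molecules in a chosen standard state. The step to that quantity brings a 35.7 kcal/mol barrier in free energy (harmonic, 1 atm) above the separated molecules at ωB97M-V/def2-TZVP//B3LYP-D3(BJ)/def2-SVP in the gas phase. A separate treatment of the low modes brings a 36.6 kcal/mol barrier in free energy (low modes after Grimme, 1 atm) above the separated molecules at ωB97M-V/def2-TZVP//B3LYP-D3(BJ)/def2-SVP in the gas phase. Changing the standard state brings a 33.8 kcal/mol barrier in free energy (harmonic, 1 M) above the separated molecules at ωB97M-V/def2-TZVP//B3LYP-D3(BJ)/def2-SVP in the gas phase. Both choices at once bring a 34.7 kcal/mol barrier in free energy (low modes after Grimme, 1 M) above the separated molecules at ωB97M-V/def2-TZVP//B3LYP-D3(BJ)/def2-SVP in the gas phase.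

The level of theory comes next, on unchanged geometries. On the geometries optimised at B3LYP-D3(BJ)/def2-SVP, the saddle point's and those of the minima on both sides, the barrier in electronic energy above the separated molecules in the gas phase comes to 15.9 kcal/mol at B3LYP-D3(BJ)/def2-SVP, 25.3 kcal/mol at B3LYP/6-31G(d), 15.4 kcal/mol at B3LYP-D3(BJ)/6-31G(d) and 20.5 kcal/mol at ωB97M-V/def2-TZVP. Taken one at a time, in electronic energy in the gas phase, the change from B3LYP-D3(BJ)/def2-SVP to B3LYP/6-31G(d)//B3LYP-D3(BJ)/def2-SVP raises the barrier, counted from the separated molecules, by 9.4 kcal/mol. Likewise, in electronic energy in the gas phase, the change from B3LYP-D3(BJ)/def2-SVP to B3LYP-D3(BJ)/6-31G(d)//B3LYP-D3(BJ)/def2-SVP moves the barrier, counted from the separated molecules, by 0.5 kcal/mol: the two values count as about the same.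

The step leads to the dihydropyran ring of the product. The path closes with a -18.7 kcal/mol reaction energy in electronic energy between the minima at the two ends of the path at ωB97M-V/def2-TZVP//B3LYP-D3(BJ)/def2-SVP in the gas phase. The step also has a -14.8 kcal/mol reaction energy in electronic energy between the minima at the two ends of the path at B3LYP-D3(BJ)/def2-SVP in the gas phase. The calculation adds a -26.9 kcal/mol reaction energy in electronic energy between the separate, relaxed molecules of the two sides at ωB97M-V/def2-TZVP//B3LYP-D3(BJ)/def2-SVP in the gas phase. The blind forecast of -16.0 kcal/mol for the reaction energy in electronic energy between the separate, relaxed molecules of the two sides at ωB97M-V/def2-TZVP//B3LYP-D3(BJ)/def2-SVP in the gas phase lies 10.9 kcal/mol over the calculated value.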